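`FC(F)[C:4]#[N+:9][S-:3].CO[C@H](C)[CH:8]=[O:2]`

C4-O2 and S3-C8 are the two bonds that have to be made; the reaction as drawn is `FC(F)[C:4]#[N+:9][S-:3].CO[C@H](C)[CH:8]=[O:2]>>CO[C@H](C)[C@@H:8]1[S:3][N:9]=[C:4](C(F)F)[O:2]1`. Take nothing from that line unchecked, and go through it atom by atom. In the left-hand molecule, C4 carries the difluoromethyl group and is triply bonded to N9, N9 bears a formal positive charge, and S3, bonded to N9, bears a formal negative charge. In the other molecule, C8 is the carbonyl carbon, doubly bonded to O2, and it carries one hydrogen and a neighbouring carbon that holds a methoxy group and a methyl group. On the right of the arrow, C4-N9 is drawn double and O2-C8 is drawn single. There, C8 is bonded to both S3 and O2, O2 is bonded to C4, and S3 is still bonded to N9. The molecule on the right holds a five-membered ring. The difluoromethyl group and the methoxy group appear unchanged on both sides of the arrow.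

The step drawn here, read from left to right, is a 1,3-dipolar cycloaddition of a nitrile sulfide to a carbonyl group.

A drawing gives the two ends of a path and leaves out the way between them. Energies and bond orders have to come from the calculation. What follows is electronic energy at B3LYP-D3(BJ)/def2-SVP in the gas phase wherever nothing else is named, with each barrier counted from the complex of the two partners. Bond orders are Wiberg bond orders in the IAO basis and charges are IAO charges.

Take C4, O2, S3 and C8, the four atoms that carry the new bonds. Where does the transition state lie? The transition state lies at 48% of the stretch of the path in which the bonds change. The pairs to read there are C4 with O2 and S3 with C8: 48% into the stretch of the path in which the bonds change, the electronic energy at B3LYP-D3(BJ)/def2-SVP in the gas phase stands at 11.0 kcal/mol above the complex of the two partners; C4-O2 is 2.00 Å long (bond order 0.28), S3-C8 is 2.55 Å long (0.35). How high is that saddle point? In the calculation the climb comes out as an 11.0 kcal/mol barrier in electronic energy above the complex of the two partners at B3LYP-D3(BJ)/def2-SVP in the gas phase. Beside it stands a 10.0 kcal/mol barrier in electronic energy above the complex of the two partners at ωB97M-V/def2-TZVP//B3LYP-D3(BJ)/def2-SVP in the gas phase. How much of their change have the two forming bonds made at that saddle point? The two forming bonds have made 32% of their change in bond order at the transition state, on average: by that measure (under 40% early, over 60% late) it is early; where it lies on the way, in per cent of the stretch, is another measure. The path has a single stage.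

Now return to the same two atom pairs. How long are C4-O2 and S3-C8 further along the path? 76% into the stretch of the path in which the bonds change, the electronic energy at B3LYP-D3(BJ)/def2-SVP in the gas phase stands at 1.8 kcal/mol below the complex of the two partners; C4-O2 is 1.60 Å long (bond order 0.76), S3-C8 is 2.32 Å long (0.70). The point at 76% of that stretch is not the path's end: its energy stands 26.5 kcal/mol above the minimum at the product end of the path. The calculation gives a -28.3 kcal/mol reaction energy in electronic energy between the minima at the two ends of the path at B3LYP-D3(BJ)/def2-SVP in the gas phase. For steps of this kind the more reliable ωB97M-V/def2-TZVP puts the reaction energy about 13 kcal/mol lower than B3LYP-D3(BJ)/def2-SVP does, which would make it about -41 kcal/mol for this step.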